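`O=C(C(F)(F)F)[C:5]#[N+:4][S-:6].COC(=O)[C:2]#[C:3]C(F)(F)F`

Two bonds have to form, C5-C2 and S6-C3, in `O=C(C(F)(F)F)[C:5]#[N+:4][S-:6].COC(=O)[C:2]#[C:3]C(F)(F)F>>COC(=O)[c:2]1[c:5](C(=O)C(F)(F)F)[n:4][s:6][c:3]1C(F)(F)F`. Nothing is drawn as breaking outright. C5-N4 is drawn triple on the left, and so is C2-C3. Both stand in the ring on the right. That ring has five atoms: C2, C5, N4, S6 and C3.

I read the partners next. C5, N4 and S6 make a chain of three atoms, with the formal positive charge on N4 and the formal negative charge on S6. C5 carries the trifluoroacetyl group. In the other molecule, C2 carries the ester group and C3 carries the trifluoromethyl group. The ends of the chain, C5 and S6, take up C2 and C3. I commit to that connection as drawn: the carbon with the trifluoroacetyl group joins the carbon with the ester group, and sulfur joins the carbon with the trifluoromethyl group.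

As drawn, from left to right, this step is a 1,3-dipolar cycloaddition of a nitrile sulfide to an alkyne.

Now the structures behind the energies. I take the saddle point and the minima on both sides as optimised at B3LYP-D3(BJ)/def2-SVP. Every other level here is a single point on those structures. I have three questions. How high is the barrier at the geometry's own level? What do the other levels give for this saddle point? What does the reaction energy come to at each?

What follows is electronic energy at B3LYP-D3(BJ)/def2-SVP in the gas phase wherever nothing else is named, with each barrier counted from the separated molecules.

I start at the geometry's own level. The calculation finds a 0.0 kcal/mol barrier in electronic energy above the separated molecules at B3LYP-D3(BJ)/def2-SVP in the gas phase. The same saddle point also comes with a 10.0 kcal/mol barrier in electronic energy above the complex of the two partners at B3LYP-D3(BJ)/def2-SVP in the gas phase. Counted from the complex of the two partners the barrier in electronic energy at B3LYP-D3(BJ)/def2-SVP in the gas phase is 10.0 kcal/mol higher than counted from the separated molecules. The depth of the complex is no sharp number here: in a double-zeta basis close partners borrow each other's basis functions, and that lowers both the complex and the transition state by a few kcal/mol against the separated molecules.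

I turn to the single points now, one level and then the next. The first of them comes to a 4.6 kcal/mol barrier in electronic energy above the separated molecules at M06-2X/def2-TZVP//B3LYP-D3(BJ)/def2-SVP in the gas phase. The second comes to a 6.9 kcal/mol barrier in electronic energy above the separated molecules at ωB97X-D/def2-TZVP//B3LYP-D3(BJ)/def2-SVP in the gas phase.

Now the other end of the path, the ring product against the two starting molecules. The geometry's own level comes with a reaction energy in electronic energy between the separate, relaxed molecules of the two sides at B3LYP-D3(BJ)/def2-SVP in the gas phase that comes to -88.1 kcal/mol. Next I write down a reaction energy in electronic energy between the separate, relaxed molecules of the two sides at M06-2X/def2-TZVP//B3LYP-D3(BJ)/def2-SVP in the gas phase that comes to -91.5 kcal/mol. Then I write down a reaction energy in electronic energy between the separate, relaxed molecules of the two sides at ωB97X-D/def2-TZVP//B3LYP-D3(BJ)/def2-SVP in the gas phase that comes to -93.2 kcal/mol.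

One question is left. How far does the barrier at each single point stand from the barrier at the geometry's own level? Set against B3LYP-D3(BJ)/def2-SVP, M06-2X/def2-TZVP//B3LYP-D3(BJ)/def2-SVP raises the barrier, counted from the separated molecules, by 4.5 kcal/mol, both in electronic energy in the gas phase. Set against B3LYP-D3(BJ)/def2-SVP, ωB97X-D/def2-TZVP//B3LYP-D3(BJ)/def2-SVP raises the barrier, counted from the separated molecules, by 6.9 kcal/mol, both in electronic energy in the gas phase.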